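Let us start where the forecaster started, with the two structures on the board: `CC(C)C[CH2:8]/[CH:11]=[CH:7]\[CH:9]=[CH:6]/[CH:4]=[CH2:1]>>CC(C)C\[CH:8]=[CH:11]/[CH:7]=[CH:9]\[CH:6]=[CH:4]/[CH3:1]`. As drawn, from left to right, this step is a [1,7]-sigmatropic hydrogen shift. The forecaster pictured the hydrogen passing across the whole chain, from one face at C8 to the opposite face at C1.

Let us read the drawing before we go on. C8 is a saturated carbon that carries the isobutyl group and the hydrogen H8, and C1 is the methylene end of the chain. H8-C8 breaks and H8-C1 forms. C8-C11, C7-C9 and C6-C4 rise to double bonds, while C11-C7, C9-C6 and C4-C1 drop to single bonds.

The forecaster reasoned that an all-cis chain would allow this helical passage quite naturally. It argued that the chain would be long enough for the twist to come at a moderate price. The barrier should lie clearly beneath that of a shorter shift of this twisted kind. It should also lie above that of an easy suprafacial process.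

The forecaster judged that the step would run mildly downhill, since a terminal alkene would become an internal one. That small pull should leave the bond to C8 a little shorter than the bond to C1. The hydrogen should be shared between the two ends, with both partial bonds stretched past a normal carbon-hydrogen length. The forecaster concluded that the transition state would be central. The forecaster guessed one figure for the barrier and one length for each partial bond.

Now we turn to the calculation, and the height of the climb is our first question. Barriers are counted from the reactant at its lowest located minimum; unless something else is named they are given in electronic energy, in the gas phase, at ωB97M-V/def2-TZVP//B3LYP-D3(BJ)/def2-SVP. How much does a continuum around the molecule move that climb? Going from the gas phase to the SMD (solvation model based on density) continuum model of acetonitrile at B3LYP-D3(BJ)/def2-SVP, in electronic energy, moves the barrier, counted from the reactant at its lowest located minimum, by 0.5 kcal/mol, which counts as about the same. Going from the gas phase to the SMD (solvation model based on density) continuum model of toluene at B3LYP-D3(BJ)/def2-SVP, in electronic energy, moves the barrier, counted from the reactant at its lowest located minimum, by 0.1 kcal/mol, which counts as about the same. Across the methods we try, on the geometries optimised at B3LYP-D3(BJ)/def2-SVP, the saddle point's and those of the minima on both sides, the barrier in electronic energy above the reactant at its lowest located minimum in the gas phase comes to 21.9 kcal/mol at B3LYP-D3(BJ)/def2-SVP, 23.9 kcal/mol at B3LYP-D3(BJ)/def2-TZVP, 19.8 kcal/mol at PBE0-D3(BJ)/def2-SVP, 21.6 kcal/mol at PBE0-D3(BJ)/def2-TZVP and 27.7 kcal/mol at ωB97M-V/def2-TZVP. The blind forecast of 26.0 kcal/mol for the barrier in electronic energy above the reactant at its lowest located minimum at ωB97M-V/def2-TZVP//B3LYP-D3(BJ)/def2-SVP in the gas phase lies 1.7 kcal/mol under the calculated value and counts as a hit.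

What does the road from reactant to product look like? The path has a single stage. We follow the hydrogen along it. Leaving C8, the bond begins with an H8-C8 distance of 1.11 Å at the reactant end of the path. The optimised structure then has an H8-C8 distance of 1.37 Å at the transition state. The forecast of 1.40 Å for H8-C8 is 0.03 Å longer than the calculated value and counts as a hit.

We go to the receiving side next, where the path ends with an H8-C1 distance of 1.11 Å at the product end of the path. Back along the path we come to an H8-C1 distance of 1.37 Å at the transition state. For this forming bond, the forecast of 1.50 Å for H8-C1 is 0.13 Å longer than the calculated value.

We want the electrons as well as the distances. The charges are IAO charges and the bond orders are of Wiberg's kind, in the IAO basis, at B3LYP-D3(BJ)/def2-SVP. Where does the charge stand on the three atoms that take part in the transfer? The migrating atom holds 0.13 e on H8 at the reactant end of the path, next to 0.15 e on H8 at the transition state. C8 holds -0.24 e on C8 at the reactant end of the path, next to -0.18 e on C8 at the transition state. C1 holds -0.28 e on C1 at the reactant end of the path, next to -0.33 e on C1 at the transition state.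

The two bonds to the hydrogen show a bond order of 0.46 for H8-C8 and a bond order of 0.45 for H8-C1. Along the chain we find a bond order of 1.29 for C8-C11, a bond order of 1.36 for C7-C9 and a bond order of 1.39 for C6-C4. Beside them stand a bond order of 1.52 for C11-C7, a bond order of 1.47 for C9-C6 and a bond order of 1.38 for C4-C1.

How far has the transfer come at this point? H8-C8 has made 50% of its change in bond order, and H8-C1 has made 47% of its change in bond order. The two forming and breaking bonds have made 49% of their change in bond order on average. H8-C8 and H8-C1 are about equally far along at the transition state. On the position of the saddle point, the blind forecast that the transition state would be central holds: the saddle point is central.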